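The ring of atoms in which the bonds change belongs to the reaction `FC(F)(F)[C:5]#[N+:6][O-:2].COC(=O)[C:3]#[C:4]C(F)(F)F>>COC(=O)[c:3]1[c:5](C(F)(F)F)[n:6][o:2][c:4]1C(F)(F)F`. At the saddle point this ring of the reacting atoms has five members: C5, N6 and O2 from one molecule, C3 and C4 from the other.

One reactant, `[O-:2][N+:6]#[C:5]C(F)(F)F`, is a nitrile oxide. Its reacting atoms form a chain that runs C5, N6, O2: C5 is triply bonded to N6, N6 carries a formal positive charge, and O2, bonded to N6 alone, carries a formal negative charge. The other reactant, `COC(=O)[C:3]#[C:4]C(F)(F)F`, is an alkyne in which C3 is triply bonded to C4. The product, `COC(=O)c1c(C(F)(F)F)noc1C(F)(F)F`, is neutral in every atom as drawn and holds one ring of five atoms. As drawn, from left to right, this step is a 1,3-dipolar cycloaddition of a nitrile oxide to an alkyne.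

Two bonds form between the reactants, C5-C3 and O2-C4, and each of them closes a link of the product's ring. No bond breaks as drawn. C5-N6 is drawn as a triple bond in the nitrile oxide and stands as a ring bond in the product; C3-C4 is likewise a triple bond in the alkyne and a ring bond in the product. N6-O2 is drawn as a single bond on both sides, and the formal charges on N6 and O2 are absent from the product.

The reacting atoms also differ in what they bear. C5 carries a trifluoromethyl group, and it keeps that group in the product. C4 carries a second trifluoromethyl group. C3 carries the ester group, joined through its carbonyl carbon, with the methoxy oxygen on that same carbon. N6 and O2 bear no group at all, and none of the five reacting atoms bears hydrogen. The new bond C5-C3 therefore joins two carbons that each carry a group, while O2-C4 joins an unsubstituted oxygen to a carbon with a trifluoromethyl group. Read around the product's ring, the atoms run C3, C5, N6, O2, C4 and back to C3, so that C3 and its ester group stand between the two carbons bearing trifluoromethyl groups.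

At B3LYP-D3(BJ)/def2-SVP in the gas phase: electronic energies, counted from the complex of the two partners; a bond's progress is the share made of its change in Wiberg bond order between the path's two ends. This step's barrier is 13.6 kcal/mol and its reaction energy -80.5 kcal/mol. At the saddle point C5-C3 measures 2.25 Å (bond order 0.25) and O2-C4 measures 2.29 Å (bond order 0.20). On the mean the two forming bonds have come 19% of their way at the saddle point; the 118 steps of its class computed alike show a median of 18%, eight of ten between 16% and 20%: this step lies at the upper edge of that span, within a point of its end. These steps split at their median reaction energy, -76.2 kcal/mol: the more downhill half has its saddle points at a median of 17%, the other half at 19%: in this class the bonds have come less far at the saddle points of the more downhill steps; this step is of the more downhill half. The 87 classes computed alike, cut in three by their median reaction energies: in the most downhill third (-107.9 kcal/mol to -31.5 kcal/mol) the classes' saddle points lie at a median of 27%, in the middle third at 39%, in the third at the uphill end (-9.5 kcal/mol to +39.7 kcal/mol) at 51%; this step's class, at -76.2 kcal/mol, is of the first third; for related steps textbooks know this direction, the more downhill the earlier the saddle point, as the Hammond postulate. A next step of this step's class has 2 points to allow for around the class's median: eight of ten or more of its steps keep within that; less far the more downhill that next step is.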